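Start with what hangs on the atoms that must react. The azomethine ylide `C=C/[CH:1]=[N+:4](\C)[CH2-:7]` has a formal plus charge on N4 and a formal minus charge on C7. N4 bears a methyl group, C1 bears a vinyl group and one hydrogen, and C7 bears two hydrogens and nothing else. The alkyne `CO[C:3]#[C:6]C` has two different ends: C3 bears a methoxy group through its oxygen, and C6 bears a methyl group.

Which bonds can these two molecules make? The ylide offers C1 and C7, the alkyne offers C3 and C6, and each end of the one must find an end of the other. One pairing forms C1-C6 and C7-C3, which puts the methoxy-bearing carbon at the unsubstituted carbon of the ylide: `C=C/[CH:1]=[N+:4](\C)[CH2-:7].CO[C:3]#[C:6]C>>C=C[C@@H:1]1[N:4](C)[CH2:7][C:3](OC)=[C:6]1C`. The other pairing forms C1-C3 and C7-C6, which puts the methoxy-bearing carbon at the substituted carbon: `C=C/[CH:1]=[N+:4](\C)[CH2-:7].CO[C:3]#[C:6]C>>C=C[C@H:1]1[N:4](C)[CH2:7][C:6](C)=[C:3]1OC`. The two products are `C=C[C@H:1]1[C:6](C)=[C:3](OC)[CH2:7][N:4]1C` and `C=C[C@@H:1]1[C:3](OC)=[C:6](C)[CH2:7][N:4]1C`, each a ring of five atoms: N4, C1, C7 and the two alkyne carbons. Either way C1-N4 drops to a single bond. The vinyl group stays on C1 in both rings, and C3 and C6 keep a double bond between them.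

Which pairing would one pick from the structures alone? The forecaster reasoned that the methoxy oxygen would push density onto C6 and leave C3 as the accepting end of the alkyne. It argued that the vinyl group would pull the filled orbital of the ylide away from C1 and leave the largest donor coefficient on C7. That donor carbon should then bond to C3. The forecaster thought that C1 would have the largest empty-orbital coefficient of the ylide, which is probably mistaken, as conjugation with the vinyl group should leave a larger one on C7. On the forecaster's premise, with the alkyne as the donor, C6 should then bond to C1. The forecaster thought that a methoxy group beside the vinyl-bearing C1 would get in the way of the forming bond. The forecaster expected that the methoxy-bearing carbon at unsubstituted carbon path would have the lower barrier. The forecaster guessed a size for the gap between the two paths as well.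

What follows is electronic energy at ωB97M-V/def2-TZVP on geometries from B3LYP-D3(BJ)/def2-SVP in the gas phase wherever nothing else is named, with each barrier counted from the separated molecules. The blind forecast that the methoxy-bearing carbon at unsubstituted carbon path would have the lower barrier holds: the barrier in electronic energy above the separated molecules at ωB97M-V/def2-TZVP//B3LYP-D3(BJ)/def2-SVP in the gas phase on the methoxy-bearing carbon at unsubstituted carbon path, 0.7 kcal/mol, is lower than that on the methoxy-bearing carbon at substituted carbon path, 2.6 kcal/mol. On the size of the gap, the blind forecast of 2.5 kcal/mol for the gap by which the methoxy-bearing carbon at unsubstituted carbon path would lie below the other, both barriers taken in electronic energy above the separated molecules at ωB97M-V/def2-TZVP//B3LYP-D3(BJ)/def2-SVP in the gas phase, came out 0.6 kcal/mol too large, which counts as a hit.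

What separates the two paths, then, when they are set side by side? The methoxy-bearing carbon at unsubstituted carbon path is favoured over the methoxy-bearing carbon at substituted carbon path, of the paths computed, and the barrier in electronic energy above the separated molecules at ωB97M-V/def2-TZVP//B3LYP-D3(BJ)/def2-SVP in the gas phase of the methoxy-bearing carbon at substituted carbon path lies 1.9 kcal/mol above that of the methoxy-bearing carbon at unsubstituted carbon path.

What do the two finished rings come to against the starting molecules? The reaction energy in electronic energy between the separate, relaxed molecules of the two sides at ωB97M-V/def2-TZVP//B3LYP-D3(BJ)/def2-SVP in the gas phase on the methoxy-bearing carbon at unsubstituted carbon path, -90.8 kcal/mol, and that on the methoxy-bearing carbon at substituted carbon path, -90.4 kcal/mol, are about the same.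

What do the transition states look like? Each has the reacting atoms in a ring of five atoms, made up of C1, N4, C7 and the two alkyne carbons. Bond orders are Wiberg bond orders in the IAO basis and charges are IAO charges, at B3LYP-D3(BJ)/def2-SVP. The transition state is early in both paths. The two paths are about the same in the mean share of their change in bond order that the two forming bonds have made, the charge on C1 and the charge on C7, all at the transition state.

Where, then, do the two saddle points differ? The question now is how evenly each path shares the work between its two forming bonds. Synchronicity puts a number on that evenness: the synchronicity at the transition state of the methoxy-bearing carbon at unsubstituted carbon path, 0.73, is smaller than that at the transition state of the methoxy-bearing carbon at substituted carbon path, 0.97. C7-C6 and C1-C3 are about equally far along at the transition state of the methoxy-bearing carbon at substituted carbon path.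

How do the two barriers look at the level of the geometries? The barrier in electronic energy above the separated molecules at B3LYP-D3(BJ)/def2-SVP in the gas phase on the methoxy-bearing carbon at unsubstituted carbon path, -1.4 kcal/mol, is lower than that on the methoxy-bearing carbon at substituted carbon path, 1.2 kcal/mol.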